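The bonds to be made in `F[C:1]F.CCC[C:9](C)=[CH2:2]>>CCC[C@@:9]1(C)[C:1](F)(F)[CH2:2]1` are C1-C2 and C1-C9. As drawn, from left to right, this step is an addition of a singlet carbene to an alkene (cyclopropanation). No bond breaks; C2-C9 drops to a single bond. Both new bonds end at C1. On the left stand two molecules. The first, `F[C:1]F`, is difluorocarbene, in which C1 carries two fluorine atoms and no further substituent. The second, `CCC[C:9](C)=[CH2:2]`, is an alkene whose double bond joins C2, a methylene end bearing two hydrogen atoms, to C9, which bears a methyl group and a propyl group. On the right stands a single molecule, `CCC[C@@:9]1(C)[C:1](F)(F)[CH2:2]1`, a cyclopropane. In it C1 has four bonds, two to fluorine and two to ring carbons, and C9 is a stereocentre, drawn as one of its two mirror forms. Reaction energies are differences between the separate, relaxed molecules of the two sides; both levels are run on one set of geometries, from B3LYP-D3(BJ)/def2-SVP; all energies are electronic energies in the gas phase. This step's reaction energy reads -53.1 kcal/mol at B3LYP/def2-SVP and -55.9 kcal/mol at B3LYP-D3(BJ)/def2-SVP: the reaction energy shifts by -2.8 kcal/mol. Within the class, over 153 counted steps, shifts run from -7.0 kcal/mol to -3.4 kcal/mol in eight cases of ten, with a median of -4.2 kcal/mol; this step is among those counted and lies over that span. On a further step of the class, take 4.2 kcal/mol off the value at B3LYP/def2-SVP, and the result estimates that step's reaction energy at B3LYP-D3(BJ)/def2-SVP; 2.8 kcal/mol is the margin, that span's farthest reach from its median; the margin tells how well the one level can stand in for the other in this class, not how accurate either is; a margin of more than half the median (2.8 kcal/mol on 4.2 kcal/mol) leaves the sign of the shift settled in eight cases of ten and its size open between -7.0 kcal/mol and -3.4 kcal/mol: what carries over is which way, not how far. On this step: -53.1 kcal/mol less 4.2 kcal/mol gives -57.3 kcal/mol, against -55.9 kcal/mol at B3LYP-D3(BJ)/def2-SVP, 1.4 kcal/mol away, inside the margin; if the 4.2 kcal/mol is left out, the gap comes to 2.8 kcal/mol; a step beyond the span's end nearer the median can still lie inside the margin, which is the span's longer side.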